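Student: How high does the barrier come out when `CC1(N)CC1` opens its ring onto the alkyne `C#CCN`, and what does the saddle point look like?

Tutor: Let me begin with what somebody thought who saw only the drawings. The forecaster pictured the ring bond coming apart with both of its electrons going to one side. The forecaster reasoned that the amino nitrogen would push electron density toward its ring carbon while the methylene carbon attacked the inner alkyne carbon like a carbanion. The negative charge would then be left on the terminal carbon. The forecaster thought that a product with separated charges would find nothing around it to stabilise it. It reasoned that the alkyne carries no group able to hold negative charge, and that a vinyl carbon should be a poor place for that charge. The opening of the ring and the push from nitrogen were expected to help, but the forecaster judged that they would not pay for the separation of charge. The forecaster concluded that the product should lie very high and that the transition state would stand only slightly above it. From so costly a step the forecaster inferred that the transition state should look like the product. The ring bond was expected to be essentially broken there, and the new bond was expected to be close to a finished single bond.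

Now read the drawings yourself before any number. The whole step is `NC[C:2]#[CH:5].C[C:4]1([NH2:8])C[CH2:1]1>>[H]/[C-:5]=[C:2](/CN)[CH2:1]C[C:4](C)=[NH2+:8]`. The reactant `C[C:4]1([NH2:8])C[CH2:1]1` holds a three-membered ring; the amino group and a methyl group both sit on C4. In `NC[C:2]#[CH:5]` the aminomethyl group sits on C2, and C5 is the terminal carbon. In the product `[H]/[C-:5]=[C:2](/CN)[CH2:1]C[C:4](C)=[NH2+:8]` the ring is gone. C1-C2 forms and C4-C1 breaks. The product is one molecule, drawn with a formal negative charge on C5 and a formal positive charge on N8.

The energies are electronic energies at B3LYP-D3/TZVP in the gas phase, each side as the set optimised it, each molecule on its own: the energies and the saddle point come from the RGD1 data set, which assigned the saddle point to this reaction with a trained classifier and reports no path followed from it at a DFT level. Ours are the bond orders (Wiberg, IAO basis) and the IAO charges, at B3LYP-D3(BJ)/def2-SVP on the set's geometries.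

Take the geometry of the saddle point, one bond at a time. For the new bond the optimised structure has C1-C2 measuring 2.01 Å at the transition state. On that distance, the forecast of 1.80 Å for C1-C2 came out 0.21 Å too short. The ring bond comes next, and the same structure shows C4-C1 measuring 2.10 Å. The forecast of 2.40 Å for C4-C1 came out 0.30 Å too long.

The bond orders describe the same picture in another way. The analysis finds a C1-C2 bond order of 0.49 and a C4-C1 bond order of 0.33. The two neighbouring bonds show a C2-C5 bond order of 2.39 and a C4-N8 bond order of 1.33. Expressed as shares of each bond's change: C1-C2 has made 51% of its change in bond order, and C4-C1 has made 69% of its change in bond order. For the pair, the two forming and breaking bonds have made 60% of their change in bond order on average. As to where the saddle point stands between the two sides: the blind forecast that the transition state would be late holds: the saddle point is late.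

That leaves your question about the energies. For the step as a whole the calculation gives a reaction energy of 18.4 kcal/mol. For the way back there is a reverse barrier above the product that comes to 35.9 kcal/mol. At this level the product lies lower, and the transition state stands further above it, than the forecaster expected. In the forward direction the data set has a barrier above the separate reactants that comes to 54.3 kcal/mol. Regarding this height, the blind forecast of 72.0 kcal/mol for the barrier came out 17.7 kcal/mol too high.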